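As drawn, the diene `O=[N+]([O-])/[CH:2]=[CH:6]/[CH:4]=[CH2:1]` carries a nitro group on its terminal carbon C2, while the other terminus, C1, is a plain methylene end. The partner `CNC(=O)[CH:9]=[CH2:7]` bears an N-methyl amide group on C9, and C7 is again a methylene end. In the product `CNC(=O)[C@@H:9]1[C@H:2]([N+](=O)[O-])[CH:6]=[CH:4][CH2:1][CH2:7]1` the new bonds C1-C7 and C2-C9 close a cyclohexene ring, so the nitro-bearing and the amide-bearing carbons end up as neighbours. C1-C4 and C6-C2 each drop to a single bond, C7-C9 drops to a single bond, and C4-C6 rises to a double bond. The reacting atoms form a ring of six at the saddle point, which is endo.

The forecaster reasoned that both partners carry electron-withdrawing groups and that the pairing would therefore be mismatched. It expected no strong stabilisation by charge transfer, and it expected the two adjacent substituents to add somewhat to the barrier. For the reaction energy, the forecaster argued that trading two pi bonds for two sigma bonds should release much energy, and that conjugation given up in the open partners would trim the release somewhat.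

For the energies that follow, the level is ωB97M-V/def2-TZVP//B3LYP-D3(BJ)/def2-SVP in the gas phase and the energies are given in electronic energy, unless something else is named; a barrier is counted from the separated molecules. For this saddle point the calculation gives a barrier in electronic energy above the separated molecules at ωB97M-V/def2-TZVP//B3LYP-D3(BJ)/def2-SVP in the gas phase that comes to 13.1 kcal/mol. On the height of that climb: the blind forecast of 25.0 kcal/mol for the barrier in electronic energy above the separated molecules at ωB97M-V/def2-TZVP//B3LYP-D3(BJ)/def2-SVP in the gas phase came out 11.9 kcal/mol too high. The ring closure itself has a reaction energy in electronic energy between the separate, relaxed molecules of the two sides at ωB97M-V/def2-TZVP//B3LYP-D3(BJ)/def2-SVP in the gas phase that comes to -48.2 kcal/mol. The blind forecast of -36.0 kcal/mol for the reaction energy in electronic energy between the separate, relaxed molecules of the two sides at ωB97M-V/def2-TZVP//B3LYP-D3(BJ)/def2-SVP in the gas phase came out 12.2 kcal/mol too high.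

The same saddle point can be quoted in other kinds of energy. With vibrational zero-point terms one obtains a barrier in electronic energy with zero-point energy above the separated molecules at ωB97M-V/def2-TZVP//B3LYP-D3(BJ)/def2-SVP in the gas phase that comes to 15.5 kcal/mol, and next comes a barrier in enthalpy above the separated molecules at ωB97M-V/def2-TZVP//B3LYP-D3(BJ)/def2-SVP in the gas phase that comes to 14.4 kcal/mol. The free energy of activation is the difference in free energy between the saddle point and its reference state, with thermal and entropic terms included for a stated temperature and standard state. Its harmonic form is a barrier in free energy (harmonic, 1 atm) above the separated molecules at ωB97M-V/def2-TZVP//B3LYP-D3(BJ)/def2-SVP in the gas phase that comes to 29.8 kcal/mol. Treating the low modes differently yields a barrier in free energy (low modes after Grimme, 1 atm) above the separated molecules at ωB97M-V/def2-TZVP//B3LYP-D3(BJ)/def2-SVP in the gas phase that comes to 30.0 kcal/mol. A change of standard state leaves a barrier in free energy (harmonic, 1 M) above the separated molecules at ωB97M-V/def2-TZVP//B3LYP-D3(BJ)/def2-SVP in the gas phase that comes to 27.9 kcal/mol.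

Turning to the level of theory on fixed geometries, the barrier in electronic energy above the separated molecules in the gas phase, always with the saddle point and the minima on both sides as optimised at B3LYP-D3(BJ)/def2-SVP, comes to 4.8 kcal/mol at B3LYP-D3(BJ)/def2-SVP, 10.6 kcal/mol at B3LYP-D3(BJ)/def2-TZVP, 8.0 kcal/mol at PBE0-D3(BJ)/def2-TZVP, 12.9 kcal/mol at ωB97X-D/6-311+G(d,p) and 13.1 kcal/mol at ωB97M-V/def2-TZVP. The medium comes next, in two continuum descriptions of each solvent. For acetonitrile, going from the gas phase to a conductor-like polarizable continuum model of acetonitrile at B3LYP-D3(BJ)/def2-SVP, in electronic energy, raises the barrier, counted from the separated molecules, by 3.3 kcal/mol, and going from the gas phase to the SMD (solvation model based on density) continuum model of acetonitrile at B3LYP-D3(BJ)/def2-SVP, in electronic energy, raises the barrier, counted from the separated molecules, by 2.5 kcal/mol. For toluene, going from the gas phase to a conductor-like polarizable continuum model of toluene at B3LYP-D3(BJ)/def2-SVP, in electronic energy, raises the barrier, counted from the separated molecules, by 1.8 kcal/mol, and going from the gas phase to the SMD (solvation model based on density) continuum model of toluene at B3LYP-D3(BJ)/def2-SVP, in electronic energy, raises the barrier, counted from the separated molecules, by 1.8 kcal/mol.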